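The step `C[NH:2][CH2:5][C:1](C)(O)[O:8]N>>C[NH:2][C:1](C)(O)[CH2:5][O:8]N` has a methylene carbon, C5, bonded to a carbon that bears no hydrogen, C1. The bonds that change in this step: a carbon-nitrogen bond forms, a carbon-oxygen bond forms, a carbon-nitrogen bond breaks and a carbon-oxygen bond breaks; the members of its class, steps that start from one molecule, drawn from two public data sets and recomputed here, share this pattern. The class takes in which changing bonds share an atom and leaves out all else in a structure; in size the members go up to 10 non-hydrogen atoms.

The reactant is an open chain with no ring. Its nitrogen N2 is a secondary amine nitrogen: it bears a methyl group and one hydrogen, and its third bond goes to C5. C5 bears two hydrogens and is bonded to N2 and C1. C1 is bonded to C5 and carries three other substituents: a methyl group, a hydroxy group and O8. C1 therefore holds two oxygen atoms, and C5 holds one nitrogen atom. O8 links C1 to a terminal amino group, whose nitrogen is not one of the reacting atoms. C1-O8 breaks and C5-N2 breaks, while C1-N2 forms and C5-O8 forms. At the saddle point the reacting atoms C1, N2, C5 and O8 form a ring of four atoms. The product is again an open chain: C1 now bears the methylamino nitrogen N2 next to its hydroxy group, and the methylene carbon C5 now bears O8 with its amino group.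

Gas phase, electronic energies, barriers from the minimum at the reactant end of the path; the geometries come from B3LYP-D3(BJ)/def2-SVP. This step's barrier is 88.2 kcal/mol at M06-2X/def2-TZVP and 86.7 kcal/mol at ωB97M-V/def2-TZVP: it moves by -1.5 kcal/mol. In its class, 107 steps computed alike, the same change comes to -2.1 kcal/mol in the median and to between -3.6 kcal/mol and -0.8 kcal/mol in eight of ten: this step lies inside that span. Add the class's median to a barrier at M06-2X/def2-TZVP: in eight of ten or more of these steps the sum lay within 1.5 kcal/mol of the barrier at ωB97M-V/def2-TZVP; on a next step of the class allow for as much. Left as it stands, this step's 88.2 kcal/mol at M06-2X/def2-TZVP lies 1.5 kcal/mol from its barrier at ωB97M-V/def2-TZVP; the class's median added gives a sum of 86.1 kcal/mol, 0.6 kcal/mol away: within the allowance. The 107 steps counted include this step.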